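`CCC[C:1]#[C:2][CH2:5][N+:7](C)(C)[O-:4]`

Which groups sit next to the reacting atoms? A propyl chain sits on C1, one end of the triple bond, and two methyl groups sit on N7, which is bonded to C5. The step as drawn is `CCC[C:1]#[C:2][CH2:5][N+:7](C)(C)[O-:4]>>CCC[C:1](=[C:2]=[CH2:5])[O:4][N:7](C)C`.

The step drawn here, read from left to right, is a [2,3] shift of propargylamine N-oxides to O-allenyl hydroxylamines.

What is the molecule on the left, `CCC[C:1]#[C:2][CH2:5][N+:7](C)(C)[O-:4]`? It is neutral overall and carries two formal charges, plus on N7 and minus on O4. The methylene carbon C5 joins N7 to C2, and C2 is the inner carbon of the triple bond C1-C2.

What is the molecule on the right, `[CH2:5]=[C:2]=[C:1](CCC)[O:4][N:7](C)C`? It carries no formal charges. C1, C2 and C5 make up an allene, with C5 as its methylene end and C2 at its centre. N7 is a neutral nitrogen here.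

Which bonds are new and which are gone? C1-O4 is the new bond, and it joins O4 to the carbon that bears the propyl chain. C5-N7 breaks, which takes N7 off the methylene carbon.

What becomes of the carbon chain between C1 and C5? C1-C2 is triple on the left and double on the right. C2-C5 is single on the left and double on the right.

For both reaction energies the reactant side's energy is taken off the product side's: a difference between the reactant and the product, each at its lowest located minimum; a single level serves throughout, B3LYP-D3(BJ)/def2-SVP in the gas phase, for geometries and harmonic frequencies too; the class is one in which one molecule becomes another; free energies are for ideal gases at 298.15 K, each species at 1 atm; the entropy term of a correction is minus that temperature times the change of entropy, so a loss of entropy gives it a plus sign.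

For this step the calculation gives a reaction energy of -19.0 kcal/mol in electronic energy and of -20.9 kcal/mol in free energy: its correction is -1.9 kcal/mol.

The number of molecules stays the same, so translation and nearly all rotation carry over: the entropy term alone comes to -0.8 kcal/mol; the rest of the correction, -1.1 kcal/mol, is zero-point energy and thermal enthalpy.

Over 17,607 computed steps of every class in which one molecule becomes another (up to 26 non-hydrogen atoms), the corrections have their median at +0.1 kcal/mol; -1.6 kcal/mol to +3.1 kcal/mol holds four in five; where no class is known, the rule by the count of molecules adds nothing to the electronic reaction energy; keep a margin of 3.0 kcal/mol.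

Narrowed to this class (36 counted steps) the median correction is -1.8 kcal/mol and four in five fall between -2.7 kcal/mol and -1.6 kcal/mol; the step told here stands inside that range.

With the class known, take 1.8 kcal/mol off a further step's electronic reaction energy to get the one in free energy, with a margin of 0.9 kcal/mol, and at least four in five of the counted corrections lie that near the median; the margins told here describe the correction's spread, not the reaction energy's accuracy.

Here the rule by the count of molecules leaves -19.0 kcal/mol as it stands, and the calculation gives -20.9 kcal/mol: a gap of 1.9 kcal/mol, inside that rule's margin of 3.0 kcal/mol.

The class's rule on this step: -19.0 kcal/mol less 1.8 kcal/mol gives -20.8 kcal/mol, which lies 0.1 kcal/mol from the computed -20.9 kcal/mol, inside the class's margin of 0.9 kcal/mol; of the two the class's rule lands nearer. With the geometries unchanged, a better level, ωB97M-V/def2-TZVP, gives this step an electronic reaction energy of -12.7 kcal/mol.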